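The bonds to be broken and made are read from the reaction as drawn: `O=[N+]([O-])c1cccc([C@:7]23[CH:8]=[CH:10][C@H:6]([CH:4]=[CH:5]2)[CH2:3][CH2:2]3)c1>>O=[N+]([O-])c1cccc(-[c:7]2[cH:8][cH:10][cH:6][cH:4][cH:5]2)c1.[CH2:3]=[CH2:2]`. As drawn, from left to right, this step is a retro-Diels-Alder loss of an alkene from a bicyclooctadiene to an arene. On the left stands a single molecule, a bridged bicyclic hydrocarbon that carries a benzene ring with a nitro group meta to the point of attachment. Its two bridgeheads are C7 and C6, linked by three bridges of two carbons each: C8-C10, C4-C5 and C2-C3. C8-C10 and C4-C5 are drawn as double bonds, and C3-C2 is drawn as a single bond between two methylene groups. C7 bears the nitrophenyl group and C6 a hydrogen, and both atoms are drawn as stereocentres. On the right stand two molecules: ethene, made of C3 and C2, and a biphenyl with the nitro group meta to the bond between its two rings. Two bonds break, C7-C2 and C6-C3, each joining a methylene carbon to a bridgehead. No single bond appears between atoms that are unbonded on the left. C3-C2 rises to a double bond in ethene. C7, C8, C10, C6, C4 and C5 make up the new benzene ring of the biphenyl, where neither C7 nor C6 is a stereocentre. C7-C8, C7-C5, C10-C6 and C6-C4, drawn single on the left, gain double-bond character in that ring, and C8-C10 and C4-C5, drawn double on the left, are ring bonds of the same arene. The two reaction energies told here are taken between the separate, relaxed molecules of the two sides, as the product side's energy less the reactant side's; in this class one molecule becomes two; the geometries, the harmonic frequencies and the energies all come from one level, B3LYP-D3(BJ)/def2-SVP in the gas phase; 298.15 K, every species an ideal gas at 1 atm. This step's reaction energy is -6.6 kcal/mol in electronic energy and -22.9 kcal/mol in free energy: a correction of -16.3 kcal/mol. By itself the entropy term is -13.7 kcal/mol: each of the two products has translation and rotation of its own, where the one reactant had a single share; the rest of the correction, -2.6 kcal/mol, is zero-point energy and thermal enthalpy. Leaving the class aside and counting all 8,144 computed steps in which one molecule becomes two, none larger than 24 non-hydrogen atoms, the middle one of the corrections is -15.1 kcal/mol; four in five stay between -17.1 kcal/mol and -13.3 kcal/mol; so a step of no known class is estimated by its electronic reaction energy less 15.1 kcal/mol, with 2.0 kcal/mol as the margin. That margin comes from the steps counted, most of which lose a small molecule, and does not hold for every class: many steps that split a molecule take off about 18 kcal/mol. Narrowed to this class (149 counted steps) the median correction is -16.5 kcal/mol and four in five fall between -17.0 kcal/mol and -15.8 kcal/mol; this step's own correction lies inside that range. Knowing the class sharpens the estimate: take 16.5 kcal/mol off the electronic reaction energy of a further step to reach the one in free energy, margin 0.7 kcal/mol, that range's farthest reach from its median; such a margin covers the correction alone and says nothing of how accurate either reaction energy is. For this step the coarser estimate is -21.7 kcal/mol, the computed value -22.9 kcal/mol: 1.2 kcal/mol away, inside the coarser rule's margin of 2.0 kcal/mol. By the class's rule the estimate is -6.6 kcal/mol less 16.5 kcal/mol, or -23.1 kcal/mol: a gap of 0.2 kcal/mol to the computed -22.9 kcal/mol, inside that rule's margin of 0.7 kcal/mol; on this step the class's rule is the closer of the two.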